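The forecaster saw the structures, the bonds that change, the level and the medium. It saw no energy, no length and no charge from the calculation. I take up the same drawing and read it slowly: `CC(=O)N(C)[C:8]1=[C:1](C)[CH2:3][CH:9]=[CH:7][CH2:10]1>>CC(=O)N(C)[c:8]1[c:1](C)[cH:3][cH:9][cH:7][cH:10]1.[H][H]`. The step drawn here, read from left to right, is a loss of dihydrogen from a cyclohexa-1,4-diene to an arene.

I start with the ring. Six carbons. C3 and C10 are the saturated ones, and they stand across the ring from each other. H3 sits on C3 and H10 sits on C10. C1 and C8 share a double bond, and so do C7 and C9. The methyl group is on C1. The amide nitrogen is on C8, and it carries a methyl group and an acetyl group. H3-H10 forms. H3-C3 and C10-H10 break. That much is fixed by the drawing.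

Now the forecaster's line of thought. The forecaster reasoned that one closed loop of six electrons would carry the whole change. It reasoned that no radicals or ions would appear. The forecaster judged the methyl group and the amide nitrogen to be spectators. Neither group should open a polar pathway. The barrier should then be essentially that of the unsubstituted parent ring. The forecaster reasoned that the two carbon-hydrogen bonds would have to stretch a long way before the new bond was substantially formed. The forecaster concluded with one figure for the barrier. At the transition state, the distance between the two leaving hydrogens should still be noticeably longer than in free dihydrogen. Both breaking bonds should be stretched by about the same measure. Bond making and bond breaking should both stand about midway. The forecaster concluded that the transition state would be central.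

I turn to the calculation and settle the energies. Here the level is ωB97M-V/def2-TZVP//B3LYP-D3(BJ)/def2-SVP in the gas phase, energies are told in electronic energy and a barrier is measured from the reactant at its lowest located minimum, save where something else is named. For the whole step the calculation gives a 2.6 kcal/mol reaction energy at ωB97M-V/def2-TZVP//B3LYP-D3(BJ)/def2-SVP in the gas phase, in electronic energy, between the separate, relaxed molecules of the two sides. How high is the climb? With the saddle point and the minima on both sides kept as optimised at B3LYP-D3(BJ)/def2-SVP, the barrier in electronic energy above the reactant at its lowest located minimum in the gas phase comes to 47.0 kcal/mol at B3LYP-D3(BJ)/def2-SVP, 49.6 kcal/mol at B3LYP-D3(BJ)/6-31G(d), 52.8 kcal/mol at M06-2X/6-31G(d), 52.6 kcal/mol at ωB97X-D/def2-TZVP and 51.0 kcal/mol at ωB97M-V/def2-TZVP. The blind forecast of 43.0 kcal/mol for the barrier in electronic energy above the reactant at its lowest located minimum at ωB97M-V/def2-TZVP//B3LYP-D3(BJ)/def2-SVP in the gas phase was 8.0 kcal/mol too low.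

That settles the height. Next comes the geometry, and I begin with the bond that forms. The departing dihydrogen has H3-H10 measuring 0.76 Å at the product end of the path. The optimised saddle point has H3-H10 measuring 1.04 Å at the transition state. The forecast of 1.02 Å for H3-H10 was 0.02 Å too short, which counts as a hit.

I move to a breaking bond. The starting structure has C10-H10 measuring 1.11 Å at the reactant end of the path. At the top of the path stands C10-H10 measuring 1.50 Å at the transition state. The forecast of 1.48 Å for C10-H10 was 0.02 Å too short, which counts as a hit.

Now the other breaking bond. Its starting point is H3-C3 measuring 1.11 Å at the reactant end of the path. H3-C3 at the transition state, 1.50 Å, and C10-H10, 1.50 Å, are about the same.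

Distances are done, and I want electrons next. By bond order is meant the Wiberg bond order in the IAO basis, by charge the IAO charge, at B3LYP-D3(BJ)/def2-SVP. The three bonds at the centre of the change show H3-H10 with a bond order of 0.42 at the transition state, H3-C3 with a bond order of 0.46 and C10-H10 with a bond order of 0.46. The two drawn double bonds of the ring stand at C1-C8 with a bond order of 1.62 and C7-C9 with a bond order of 1.70. Two of the ring bonds beside the saturated carbons carry C3-C1 with a bond order of 1.16 and C8-C10 with a bond order of 1.15.

I check one leaving atom for its charge. The starting structure has a charge of 0.13 e on H3 at the reactant end of the path. The saddle point has a charge of 0.03 e on H3 at the transition state.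

One question remains. How far has each bond come? H3-C3 stands at 50% of its change in bond order. C10-H10 stands at 50% of its change in bond order. H3-H10 stands at 42% of its change in bond order. At the transition state, C10-H10 and H3-C3 are about equally far along. I follow the two breaking bonds along the path, and along the path C10-H10 and H3-C3 change together. The path runs in one stage. The three forming and breaking bonds have made 48% of their change in bond order on average at the transition state. The blind forecast that the transition state would be central holds: this is a central transition state.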